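A: Which groups sit next to the metal in this step?

B: The step reads `[CoH:5]<-1(<-[CH:3]([C@H](c2ccccc2)[C@@H]2C[C@@H](O)[C@H](CC2=O)OC)=[CH2:4]1)(<-[C-]#[O+])(<-[C-:6]#[O+])<-[P:1](c1ccccc1)(c1ccccc1)c1ccccc1>>[Co:5](<-[C-]#[O+])([C@H:3]([C@@H]([C@@H]1C[C@@H](O)[C@@H](OC)CC1=O)c1ccccc1)[CH3:4])(<-[C-:6]#[O+])<-[P:1](c1ccccc1)(c1ccccc1)c1ccccc1`. At the start Co5 bears triphenylphosphine and two carbon monoxide ligands. Co5 also carries H5 and the alkene of C3 and C4. C4 is the end methylene group, and C3 bears a carbon with a phenyl ring and a cyclohexanone ring, which itself carries hydroxy and methoxy groups. Arrows mark ligand atoms that lend electrons to the metal, and arrows from neighbouring carbons stand together for one side-on hold.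

A: And what moves?

B: The step is a hydride shift from cobalt to the end carbon of a bound alkene. C4-H5 forms while Co5-H5 and Co5-C4 turn into an agostic contact. Afterwards C3 sits on Co5, and C4 is a methyl group that includes H5.

A: How was it computed?

B: Behind structures and energies stands the neural network potential OrbMol v2; OrbMol v2 imitates ωB97M-V/def2-TZVPD, and a small network taught at that level on similar steps corrected energies and geometries alike. The complex was taken as a singlet throughout, and one arrangement of the ligands was computed.

A: What did the forecaster make of it?

B: The forecaster was given the drawing, the kind of step, the method and a note on the starting form, and no number. The forecaster reasoned that the strong donor at P1 weakened and polarised the Co5-H5 bond and left the hydrogen easy to move. It judged that little reorganisation was needed beyond bringing H5 over to C4, and it expected the carbon monoxide ligands to draw back-donation from the metal and loosen the alkene's hold. It reasoned that hydrogen moves to a metal-bound carbon with little directional penalty, yet it judged that cobalt landing on C3, beside the branched group, pressed the alkyl against the triphenylphosphine and raised the barrier somewhat. It judged the cobalt-carbon bond at C3 weak and the unsaturated metal costly, with an agostic contact and relief of crowding paying back only part, and it put the step slightly uphill. It expected a three-centre saddle point, with Co5-H5 stretched only modestly and C4-H5 still long.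

A: And the calculation?

B: At the start the alkene is already lined up with the bond from Co5 to H5. At the start P1 stands opposite H5 on Co5, and at the end it still stands opposite H5. Gas-phase electronic energy is meant, measured from the first minimum. The step takes a climb of 2.4 kcal/mol to the saddle point. A single starting conformer stands behind the barrier. The guess of 9.0 kcal/mol for the barrier was 6.6 kcal/mol too high. The end lies 1.0 kcal/mol below the start. On end minus start the forecaster named 3.0 kcal/mol, which is 4.0 kcal/mol too high. The calculation gives 3.4 kcal/mol for the reverse step. One barrier of the step, forward or back, is near the error of the method. Zero-point energy is not part of the electronic energies, and a hydrogen moves in this step.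

A: What do the lengths say?

B: C4-H5 is 1.62 Å at the saddle and 1.22 Å after the step. On C4-H5 at the saddle point the forecaster offered 1.63 Å, which is 0.01 Å too long. At the transition state Co5-H5 reads 1.49 Å; it is 1.47 Å before the step and 1.63 Å after the step. On Co5-H5 in the transition structure the forecaster offered 1.56 Å, which is 0.07 Å too long. Co5-C4 moves from 2.20 Å through 2.12 Å in the transition state to 2.14 Å. Before the step C3-C4 is 1.36 Å, at the transition state 1.40 Å, after the step 1.47 Å. Co5-C3 passes from 2.11 Å in the transition state to 2.00 Å after the step. Co5-P1 reads 2.19 Å at the transition state, against 2.21 Å before the step and 2.15 Å after the step. Co5-C6 is 1.75 Å before the step, 1.78 Å in the transition structure and 1.82 Å after the step.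

A: What holds the new methyl group at the end?

B: At the end H5 and C4 are held by Co5 in an agostic contact, which the drawing omits.

A: And the rest of the molecule?

B: No other reactive group of the molecule was tested. Only this step of the cycle was calculated. The calculation did not choose which carbon ends on cobalt; the drawing set it.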